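`Cl[C:9]([CH2:6][CH2:7][CH:4]=[CH2:3])=[CH2:2]`

The chain to follow is C2, C9, C6, C7, C4, C3: two terminal double bonds joined through two methylene groups. The only substituent is the chlorine on C9, the inner carbon of one double bond; C4, the inner carbon of the other, carries just a hydrogen. As drawn, `Cl[C:9]([CH2:6][CH2:7][CH:4]=[CH2:3])=[CH2:2]` goes over into `Cl[C:9](=[CH2:6])[CH2:2][CH2:3][CH:4]=[CH2:7]`. C3-C2 forms and C7-C6 breaks. C6-C9 and C4-C7 each rise to a double bond, while C9-C2 and C3-C4 each drop to a single bond. The six reacting carbons close a ring of six atoms at the transition state, in a chair shape. In the product C9 still holds the chlorine and is still the inner carbon of a double bond.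

The forecaster reasoned that both sides are the same compound with atoms exchanged, so that the reaction energy should vanish. For the barrier, the forecaster reasoned from the unsubstituted chair rearrangement of this type. It thought that chlorine on C9 could stabilise the transition state a little through its lone pairs. It expected the barrier to lie slightly below that of the parent, and it thought that nothing in the structure would push it up.

Before any energy, the convention: barriers are counted from the reactant at its lowest located minimum; unless something else is named they are given in electronic energy, in the gas phase, at ωB97M-V/def2-TZVP//B3LYP-D3(BJ)/def2-SVP. On the balance between the two sides, the blind forecast of 0.0 kcal/mol for the reaction energy in electronic energy between the separate, relaxed molecules of the two sides at ωB97M-V/def2-TZVP//B3LYP-D3(BJ)/def2-SVP in the gas phase came out exactly right, which counts as a hit. For the climb itself the calculation gives a barrier of 35.6 kcal/mol in electronic energy above the reactant at its lowest located minimum at ωB97M-V/def2-TZVP//B3LYP-D3(BJ)/def2-SVP in the gas phase. On that height, the blind forecast of 32.0 kcal/mol for the barrier in electronic energy above the reactant at its lowest located minimum at ωB97M-V/def2-TZVP//B3LYP-D3(BJ)/def2-SVP in the gas phase came out 3.6 kcal/mol too low.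

The starting point of the count can be moved to the end of the path, and from there the calculation gives a barrier of 35.6 kcal/mol in electronic energy above the minimum at the reactant end of the path at ωB97M-V/def2-TZVP//B3LYP-D3(BJ)/def2-SVP in the gas phase.

Next comes the choice of method on the same saddle point: on this one geometry the barrier in electronic energy above the reactant at its lowest located minimum in the gas phase comes to 31.2 kcal/mol at B3LYP-D3(BJ)/def2-SVP, 32.8 kcal/mol at M06-2X/6-311+G(d,p), 33.5 kcal/mol at M06-2X/def2-SVP, 34.6 kcal/mol at ωB97X-D/6-311+G(d,p) and 35.6 kcal/mol at ωB97M-V/def2-TZVP. Against the method of the geometry, going from B3LYP-D3(BJ)/def2-SVP to M06-2X/6-311+G(d,p)//B3LYP-D3(BJ)/def2-SVP, in electronic energy in the gas phase, raises the barrier by 1.6 kcal/mol. With the other basis, going from B3LYP-D3(BJ)/def2-SVP to M06-2X/def2-SVP//B3LYP-D3(BJ)/def2-SVP, in electronic energy in the gas phase, raises the barrier by 2.3 kcal/mol. Finally, going from B3LYP-D3(BJ)/def2-SVP to ωB97X-D/6-311+G(d,p)//B3LYP-D3(BJ)/def2-SVP, in electronic energy in the gas phase, raises the barrier by 3.4 kcal/mol.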